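The reaction as drawn is `C=[C:8](C)[C:6](=O)[NH:5]CN>>NC[N:5]=[C:6]=O.C=[CH:8]C`, and its reacting atoms lie in the amide unit of the reactant and at the alkene carbon joined to that unit. What changes in this step is this: a carbon-hydrogen bond forms, a carbon-carbon bond breaks, a hydrogen-nitrogen bond breaks and a carbon-nitrogen single bond becomes a double bond; the class of this step holds steps that start from one molecule, taken from two public data sets and computed anew, that share one pattern of such changes with it. For the class it counts which bonds change and which of them share an atom, nothing else in the molecule; no member has more than 9 non-hydrogen atoms. The reactant `C=[C:8](C)[C:6](=O)[NH:5]CN` is a secondary amide with an alkene on its carbonyl carbon. C6 carries the carbonyl oxygen and has N5 and C8 as its other two neighbours. N5 has three neighbours: C6, H5 and a methylene carbon, and that methylene carbon carries a primary amino group. H5 is the sole hydrogen on N5. C8 is an alkene carbon that carries a methyl group and a double bond to a terminal methylene group, and as drawn it bears no hydrogen. Its third neighbour is C6, and C6-C8 is the only bond that joins the alkene unit to the amide unit. In this step C6-C8 breaks and N5-H5 breaks, C8-H5 forms, and N5-C6 rises to a double bond. At the saddle point C8, H5, N5 and C6 are the ring of four reacting atoms. One molecule gives two: `NC[N:5]=[C:6]=O`, an isocyanate in which N5 is doubly bonded to C6, and propene, `C=[CH:8]C`, in which C8 now bears the former H5.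
In this class one molecule passes through the saddle point; its barriers here are measured from the minimum at the reactant end of the path, at B3LYP-D3(BJ)/def2-SVP, on that level's own geometries and harmonic frequencies, the gas ideal at 1 atm, 298.15 K. Zero-point energy, thermal enthalpy and entropy all change on the way up; the first two changes, and minus the temperature times the third, make the electronic barrier a free energy of activation. In free energy the barrier of this step reads 72.9 kcal/mol, in electronic energy 78.4 kcal/mol: they differ by the correction, -5.5 kcal/mol. A lone molecule gives up neither its translation nor much of its rotation on the way up, so the entropy term stays small: -0.6 kcal/mol. The class is counted over 163 steps: their median correction is -5.2 kcal/mol, and four in five of them fall between -7.4 kcal/mol and -3.5 kcal/mol; the step told here lies inside that range. An estimate for a further step of the class: its electronic barrier with 5.2 kcal/mol taken off, give or take 2.2 kcal/mol; at least four counted steps in five bear that out. For this step the median correction gives 73.2 kcal/mol, the computed barrier 72.9 kcal/mol: a gap of 0.3 kcal/mol, inside the margin.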